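Which bonds have to be made and broken in `O=[N+]([O-])c1ccc([C:4]2=[CH:9][C:8](=O)[C@H:1]2F)cc1>>O=[N+]([O-])c1ccc(/[C:4]([CH:9]=[C:8]=O)=[CH:1]\F)cc1`? One bond breaks, C8-C1, and no bond forms between atoms that were apart. C8-C1 is the ring bond joining the carbonyl carbon C8 to C1, the carbon that carries the fluorine and one hydrogen.

What becomes of the other ring bonds? Each of the three stays in place and changes its order. C8-C9 rises to a double bond, which gives C9, C8 and the oxygen the chain of a ketene. C4-C1 rises to a double bond, so C1 ends as an alkene carbon bearing fluorine. C9-C4 drops to a single bond, and the double bond of the reactant is gone from that position.

What happens to the ring? The reactant `O=[C:8]1[CH:9]=[C:4](c2ccc([N+](=O)[O-])cc2)[C@@H:1]1F` is a four-membered ring of C1, C4, C9 and C8, a cyclobutenone. The product `O=[C:8]=[CH:9]/[C:4](=[CH:1]/F)c1ccc([N+](=O)[O-])cc1` is an open chain at those atoms, with C4 as its branch point: C4 holds the aryl group, the ketene arm through C9 and the fluoroalkene arm through C1.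

Where do the substituents stand? The para-nitrophenyl group stays on C4 on both sides of the arrow, the fluorine stays on C1, and the oxygen stays on C8. C1 and C9 each keep their one hydrogen, so no atom moves to a new partner. The bonds of the nitro group and of the benzene ring are the same on both sides as drawn.

How do the electrons of the drawn structures get from one side to the other? In curved arrows, the pair of C8-C1 passes to C4-C1, and the second pair of C9-C4 passes to C8-C9.

How high is the saddle point between these two structures?

No structure was relaxed in a solvent: each number there rests on single points at the gas-phase geometries and is set against the gas phase; energies are electronic, at B3LYP-D3(BJ)/def2-SVP, the barrier counted from the minimum at the reactant end of the path; 0.5 kcal/mol or less counts as about the same. The calculation gives this ring opening a barrier of 22.0 kcal/mol in the gas phase.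

Acetonitrile raises the barrier by 2.0 kcal/mol in the conductor-like model and raises it by 2.8 kcal/mol in SMD.

Toluene raises the barrier by 1.1 kcal/mol in the conductor-like model and raises it by 1.8 kcal/mol in SMD.

Acetonitrile leaves the barrier 0.9 kcal/mol above where toluene leaves it, both in the conductor-like model.

By charge is meant the IAO charge. The labelled atoms are C1, which bears the fluorine, C4, which bears the aryl group, C8, the carbonyl carbon, and C9, the ring carbon between C4 and C8; at them C8-C1 breaks, C8-C9 and C4-C1 rise to double bonds, and C9-C4 drops to a single bond.

At the transition state the labelled atoms bear about as much charge, signs aside, as at the reactant end of the path. Take 100 steps computed alike whose labelled atoms bear about as much charge, signs aside, at the transition state: acetonitrile in the conductor-like model lowers the barrier in 51 of them, leaves it about the same in 33 and raises it in 16; this step is among the 16 with the higher barrier; in SMD acetonitrile raises this step's barrier.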